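In `C[CH3:2].C[C-:9]=[N+:8]=[N:1]N>>C/[C:9](=[N:8]/[NH:1]N)[CH2:2]C`, the bonds to be made are C2-C9 and N1-H2, and the bond to be broken is C2-H2. A carbon-carbon bond forms, a hydrogen-nitrogen bond forms, a carbon-hydrogen bond breaks and a nitrogen-nitrogen double bond becomes a single bond: this step and the other members of its class, steps that start from two molecules, taken from a public data set and computed anew, share this pattern of bonds. The class takes in which changing bonds share an atom and leaves out all else in a structure; in size the members go up to 9 non-hydrogen atoms.

What are the two molecules? The one on the left is ethane, two methyl carbons joined by a single bond. C2 is one of these carbons, and it carries H2 and two other hydrogens. The second molecule is an open chain of five non-hydrogen atoms: a methyl group on C9, then N8, then N1, then a terminal amino group.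

What sits at the reacting atoms of the chain? C9 carries a formal negative charge, the methyl group and a double bond to N8, and it has no hydrogen. N8 carries a formal positive charge and stands between two double bonds, one to C9 and one to N1. N1 carries the amino group and has no hydrogen.

What is new in the product? C9 bears an ethyl group through the new C2-C9 bond, beside its methyl group, and C2 is left with two hydrogens. N1 bears the former H2 through the new N1-H2 bond, beside its amino group, and N1-N8 drops to a single bond. The formal charges on C9 and N8 are gone.

Both barriers are electronic energies in the gas phase, counted from the separated molecules, on geometries from B3LYP-D3(BJ)/def2-SVP. At M06-2X/def2-TZVP this step's barrier is 39.0 kcal/mol, at ωB97M-V/def2-TZVP 37.4 kcal/mol: a move by -1.6 kcal/mol. Its class, 44 steps computed alike, has a median of -0.9 kcal/mol for that change, with eight of ten from -1.4 kcal/mol to -0.1 kcal/mol: this step lies under the lower end of that span. For a next step computed alike expect the barrier at ωB97M-V/def2-TZVP within 0.8 kcal/mol of its barrier at M06-2X/def2-TZVP plus the class's median: of the steps counted, eight of ten or more bear that out. Taken as it is, this step's barrier at M06-2X/def2-TZVP misses the one at ωB97M-V/def2-TZVP by 1.6 kcal/mol; once the median is added the distance is 0.7 kcal/mol (the sum: 38.1 kcal/mol): within the allowance; the allowance is the longer of the span's two sides from the median, so a step beyond the end nearer the median can still lie within the allowance. This step belongs to the 44 steps counted.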